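`CC(=O)/[CH:7]=[N+:6](\C)[CH2-:9].CN(C)[CH:5]=[CH2:4]`

Notes to self, one saddle point and its many barriers. Start with the reacting atoms. C7 carries an acetyl group and is double-bonded to N6, which carries a methyl group and the formal positive charge. C9, also on N6, is a bare methylene end with the formal negative charge. On the other molecule, C5 carries a dimethylamino group and is double-bonded to C4, a terminal methylene. The step as drawn: `CC(=O)/[CH:7]=[N+:6](\C)[CH2-:9].CN(C)[CH:5]=[CH2:4]>>CC(=O)[C@H:7]1[N:6](C)[CH2:9][C@H:5](N(C)C)[CH2:4]1`. The step drawn here, read from left to right, is a 1,3-dipolar cycloaddition of an azomethine ylide to an alkene. C7-C4 and C9-C5 are the two new bonds. The drawn product has a five-membered ring with one nitrogen in it.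

What to look for from the structures alone? The forecaster reasoned that the dimethylamino group on C5 pushed electron density out to C4. It reasoned that the acetyl group pulled density away from C7 and left C9 relatively nucleophilic, a ranking that is probably mistaken, since the acetyl group should make C7 enolate-like and leave C9 the more electrophilic end. The forecaster concluded that the enamine would donate into the ylide, and that this pairing of donor with acceptor would keep the barrier low. The forecaster reasoned that the weak ylide pi system and the alkene pi bond would be traded for two carbon-carbon sigma bonds. It expected a strongly downhill step. It expected the lost conjugation of the acetyl group to temper that slightly.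

Now the barrier itself. Unless something else is named, barriers are counted from the separated molecules and given in electronic energy, in the gas phase, at ωB97M-V/def2-TZVP//B3LYP-D3(BJ)/def2-SVP. The calculation gives a barrier of 10.7 kcal/mol above the separated molecules, in electronic energy at ωB97M-V/def2-TZVP//B3LYP-D3(BJ)/def2-SVP in the gas phase. The blind forecast of 9.0 kcal/mol for the barrier in electronic energy above the separated molecules at ωB97M-V/def2-TZVP//B3LYP-D3(BJ)/def2-SVP in the gas phase lies 1.7 kcal/mol under the calculated value and counts as a hit.

That is only one of several numbers for the same saddle point, so go through the kinds of energy. Zero-point energy is the vibrational energy that a molecule keeps even at absolute zero. With that term included we reach a barrier of 11.9 kcal/mol above the separated molecules, in electronic energy with zero-point energy at ωB97M-V/def2-TZVP//B3LYP-D3(BJ)/def2-SVP in the gas phase. Enthalpy comes in with a barrier of 11.4 kcal/mol above the separated molecules, in enthalpy at ωB97M-V/def2-TZVP//B3LYP-D3(BJ)/def2-SVP in the gas phase. Going from electronic energy to enthalpy at B3LYP-D3(BJ)/def2-SVP in the gas phase moves the barrier, counted from the separated molecules, by 0.7 kcal/mol: the two values count as about the same. Free energy is next, and here we have a barrier of 24.4 kcal/mol above the separated molecules, in free energy (harmonic, 1 atm) at ωB97M-V/def2-TZVP//B3LYP-D3(BJ)/def2-SVP in the gas phase. Going from electronic energy to free energy (harmonic, 1 atm) at B3LYP-D3(BJ)/def2-SVP in the gas phase raises the barrier, counted from the separated molecules, by 13.7 kcal/mol. Treating the low modes after Grimme leads to a barrier of 25.2 kcal/mol above the separated molecules, in free energy (low modes after Grimme, 1 atm) at ωB97M-V/def2-TZVP//B3LYP-D3(BJ)/def2-SVP in the gas phase. Switching the standard state leaves a barrier of 22.5 kcal/mol above the separated molecules, in free energy (harmonic, 1 M) at ωB97M-V/def2-TZVP//B3LYP-D3(BJ)/def2-SVP in the gas phase. The same switch in the low-mode treatment leaves a barrier of 23.3 kcal/mol above the separated molecules, in free energy (low modes after Grimme, 1 M) at ωB97M-V/def2-TZVP//B3LYP-D3(BJ)/def2-SVP in the gas phase.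

Everything so far starts from the separated molecules. The other start is the minimum that the two molecules form as a pair. From that zero the calculation has a barrier of 15.3 kcal/mol above the complex of the two partners, in electronic energy at ωB97M-V/def2-TZVP//B3LYP-D3(BJ)/def2-SVP in the gas phase. Free energy from the same zero stands at a barrier of 18.3 kcal/mol above the complex of the two partners, in free energy (harmonic, 1 M) at ωB97M-V/def2-TZVP//B3LYP-D3(BJ)/def2-SVP in the gas phase. One more look at how far apart the two zeros lie. Counted from the complex of the two partners the barrier in electronic energy at B3LYP-D3(BJ)/def2-SVP in the gas phase is 6.9 kcal/mol higher than counted from the separated molecules. Keep basis-set superposition in mind: with a double-zeta basis, partners that sit close use each other's basis functions, so the complex and the saddle point both come out a few kcal/mol too low relative to the separated molecules.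

Last question: where does the step lead? The path ends with a -42.3 kcal/mol reaction energy between the minima at the two ends of the path, in electronic energy at ωB97M-V/def2-TZVP//B3LYP-D3(BJ)/def2-SVP in the gas phase. The two sides as free molecules show a -54.6 kcal/mol reaction energy between the separate, relaxed molecules of the two sides, in electronic energy at ωB97M-V/def2-TZVP//B3LYP-D3(BJ)/def2-SVP in the gas phase. The blind forecast of -37.0 kcal/mol for the reaction energy in electronic energy between the separate, relaxed molecules of the two sides at ωB97M-V/def2-TZVP//B3LYP-D3(BJ)/def2-SVP in the gas phase lies 17.6 kcal/mol over the calculated value.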